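What did the forecaster have in front of it? It had the structures, the bonds that change, the level and the medium. It had no number of the calculation, neither a length nor an energy. I start from the same place. Here is the step: `CNC(=O)[C@H]1C[C@H:1]2[CH:7]=[C:3](C(=O)OC)[C@@H:6]1[O:9][C:2]2=O>>CNC(=O)[C@H]1C[CH:1]=[CH:7][C:3](C(=O)OC)=[CH:6]1.O=[C:2]=[O:9]`. The step drawn here, read from left to right, is a retro-Diels-Alder loss of carbon dioxide from the bicyclic adduct of a 2-pyrone and an alkene.

I read the left side atom by atom. The six-membered carbocycle runs through C1, C7, C3 and C6, plus a methylene and the ring carbon that bears the amide group. C7 and C3 share the double bond. The ester group stands on C3. A lactone bridge spans the ring from C1 to C6: C1 is joined to the carbonyl carbon C2, C2 to O9, and O9 to C6. So two bonds must break, C1-C2 and C6-O9. Now the right side. The bridge leaves as carbon dioxide, so O9-C2 rises to a double bond. C1-C7 rises to a double bond. C3-C6 rises to a double bond. C7-C3 drops to a single bond. The ring stays, as a cyclohexadiene with the ester on C3.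

Now I retrace what the forecaster reasoned. The forecaster reasoned that the ester would ease the climb somewhat. It argued that the developing C3-C6 double bond would conjugate with the ester carbonyl as the carbon-oxygen bond lengthened. The forecaster guessed a single figure for the barrier from there. It expected the two breaking bonds to stretch to a comparable degree. It reasoned that the shorter and more polar carbon-oxygen bond would make a slightly larger fractional change. It guessed a distance at the saddle point for each bond, with C1-C2 the longer one. The forecaster concluded that the breaking bonds and the new pi bonds should be equally far along. That would put the transition state in the middle of the path.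

I go to the calculation one item at a time, geometry ahead of energy. Start with C1-C2. The computed path takes this bond from a C1-C2 distance of 1.53 Å at the reactant end of the path to a C1-C2 distance of 1.82 Å at the transition state. The forecast of 2.20 Å for C1-C2 came out 0.38 Å too long.

On to the carbon-oxygen bond. The optimised structures give a C6-O9 distance of 1.44 Å at the reactant end of the path and then a C6-O9 distance of 2.14 Å at the transition state. The forecast of 2.15 Å for C6-O9 came out 0.01 Å too long, which counts as a hit. But the two bonds stretch less evenly than the forecaster expected, with C6-O9 the longer one at the saddle point.

I switch from lengths to bond orders. By bond order is meant the Wiberg bond order in the IAO basis, by charge the IAO charge, at B3LYP-D3(BJ)/def2-SVP. At the saddle point the breaking pair stands at C1-C2 with a bond order of 0.55 at the transition state and C6-O9 with a bond order of 0.28. C1-C2 has made 41% of its change in bond order, and C6-O9 has made 69% of its change in bond order. The two breaking bonds have made 55% of their change in bond order on average. The blind forecast that the transition state would be central holds: the saddle point is central.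

How do the two breaking bonds compare? At the transition state, C1-C2 is less advanced than C6-O9. Along the path C6-O9 changes before C1-C2. The pair comes with a synchronicity of 0.74 at the transition state. The path runs in one stage.

Now the remaining bonds of the ring and the bridge. The saddle point has C1-C7 with a bond order of 1.30 at the transition state, C3-C6 with a bond order of 1.37 and O9-C2 with a bond order of 1.51. Beside them I put C7-C3 with a bond order of 1.37.

One more look, at the two bridge atoms that leave as a unit. O9 carries -0.34 e on O9 at the reactant end of the path, then -0.43 e on O9 at the transition state. C2 carries 0.51 e on C2 at the reactant end of the path, then 0.53 e on C2 at the transition state.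

Energy comes last. What follows is electronic energy at ωB97M-V/def2-TZVP on geometries from B3LYP-D3(BJ)/def2-SVP in the gas phase wherever nothing else is named, with each barrier counted from the reactant at its lowest located minimum. The overall step comes with a reaction energy of -0.6 kcal/mol in electronic energy between the separate, relaxed molecules of the two sides at ωB97M-V/def2-TZVP//B3LYP-D3(BJ)/def2-SVP in the gas phase. That leaves the height of the climb. The calculation gives a barrier of 40.1 kcal/mol in electronic energy above the reactant at its lowest located minimum at ωB97M-V/def2-TZVP//B3LYP-D3(BJ)/def2-SVP in the gas phase. The blind forecast of 34.0 kcal/mol for the barrier in electronic energy above the reactant at its lowest located minimum at ωB97M-V/def2-TZVP//B3LYP-D3(BJ)/def2-SVP in the gas phase came out 6.1 kcal/mol too low.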